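`CC(C)[c:2]1[n:4][n:9][n:5](-c2ccccc2)[n:1]1`

An isopropyl group stands on C2 and a phenyl group on N5 of the reactant. The ring has five atoms, one carbon and four nitrogens. C2 is bonded to N4 and N1, and N5 is bonded to N9 and N1, so N1 stands between the two substituted ring atoms. The reaction as drawn is `CC(C)[c:2]1[n:4][n:9][n:5](-c2ccccc2)[n:1]1>>CC(C)[C:2]#[N+:1][N-:5]c1ccccc1.[N:4]#[N:9]`. The step drawn here, read from left to right, is a loss of dinitrogen from a 2,5-disubstituted tetrazole to a nitrile imine. Two bonds break, C2-N4 and N5-N9. The product drawing shows C2-N1 as a triple bond, with formal charges on N1 and N5, and N9-N4 departs as the triple bond of dinitrogen. A single molecule goes in, so no pair of separated partners enters the count. How high does the saddle point of this step lie? From which point is that height counted? And what becomes of the number when the level of theory or the medium changes?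

The level is ωB97M-V/def2-TZVP//B3LYP-D3(BJ)/def2-SVP in the gas phase and the energies are given in electronic energy, unless something else is named; a barrier is counted from the reactant at its lowest located minimum. For this step the calculation finds a barrier of 46.2 kcal/mol in electronic energy above the reactant at its lowest located minimum at ωB97M-V/def2-TZVP//B3LYP-D3(BJ)/def2-SVP in the gas phase. The minimum at the reactant end of the path offers a starting point of its own. That count yields a barrier of 46.2 kcal/mol in electronic energy above the minimum at the reactant end of the path at ωB97M-V/def2-TZVP//B3LYP-D3(BJ)/def2-SVP in the gas phase.

Next comes the level of theory, with the geometries held as they are. The barrier in electronic energy above the reactant at its lowest located minimum in the gas phase, always with the saddle point and the minima on both sides as optimised at B3LYP-D3(BJ)/def2-SVP, comes to 38.6 kcal/mol at B3LYP-D3(BJ)/def2-SVP, 37.6 kcal/mol at B3LYP/6-31G(d), 47.3 kcal/mol at M06-2X/6-31G(d), 45.6 kcal/mol at ωB97X-D/6-311+G(d,p) and 46.2 kcal/mol at ωB97M-V/def2-TZVP. How far does each level stand from the level of the geometries themselves? For the first comparison, in electronic energy in the gas phase, the change from B3LYP-D3(BJ)/def2-SVP to B3LYP/6-31G(d)//B3LYP-D3(BJ)/def2-SVP moves the barrier, counted from the reactant at its lowest located minimum, by 1.0 kcal/mol, which counts as about the same, while in electronic energy in the gas phase, the change from B3LYP-D3(BJ)/def2-SVP to M06-2X/6-31G(d)//B3LYP-D3(BJ)/def2-SVP raises the barrier, counted from the reactant at its lowest located minimum, by 8.7 kcal/mol. Likewise, in electronic energy in the gas phase, the change from B3LYP-D3(BJ)/def2-SVP to ωB97X-D/6-311+G(d,p)//B3LYP-D3(BJ)/def2-SVP raises the barrier, counted from the reactant at its lowest located minimum, by 7.0 kcal/mol.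

Last comes the medium, with two solvents and two continuum models. In one solvent, going from the gas phase to a conductor-like polarizable continuum model of acetonitrile at B3LYP-D3(BJ)/def2-SVP, in electronic energy, moves the barrier, counted from the reactant at its lowest located minimum, by 0.9 kcal/mol, which counts as about the same, and going from the gas phase to the SMD (solvation model based on density) continuum model of acetonitrile at B3LYP-D3(BJ)/def2-SVP, in electronic energy, raises the barrier, counted from the reactant at its lowest located minimum, by 1.7 kcal/mol. In the other, going from the gas phase to a conductor-like polarizable continuum model of toluene at B3LYP-D3(BJ)/def2-SVP, in electronic energy, moves the barrier, counted from the reactant at its lowest located minimum, by 0.6 kcal/mol, which counts as about the same, and going from the gas phase to the SMD (solvation model based on density) continuum model of toluene at B3LYP-D3(BJ)/def2-SVP, in electronic energy, raises the barrier, counted from the reactant at its lowest located minimum, by 1.4 kcal/mol.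

Where does the step lead? The path closes with a 20.4 kcal/mol reaction energy in electronic energy between the minima at the two ends of the path at ωB97M-V/def2-TZVP//B3LYP-D3(BJ)/def2-SVP in the gas phase. The step also carries an 18.7 kcal/mol reaction energy in electronic energy between the minima at the two ends of the path at B3LYP-D3(BJ)/def2-SVP in the gas phase.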